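The bonds to account for carry their atom labels in the reaction as drawn: `CC(C)C[C:1]1=[CH:2][CH2:6][N:8]=[N:7][C@H:4]1C>>CC(C)C/[C:1]([CH:2]=[CH2:6])=[CH:4]\C.[N:8]#[N:7]`. As drawn, from left to right, this step is a retro-Diels-Alder loss of dinitrogen from a 3,6-dihydropyridazine to a diene. Two bonds break, C6-N8 and C4-N7, and these are the two links between the nitrogen pair and carbon. No new bond joins atoms that stand apart in the reactant. C6-C2, a single bond in the reactant, rises to a double bond. C1-C4, also a single bond in the reactant, rises to a double bond. C2-C1, the carbon-carbon double bond of the ring, drops to a single bond. N7-N8 is drawn double in the reactant and triple in dinitrogen.

The reactant is a six-membered ring of four carbon atoms and two adjacent nitrogen atoms. Read round the ring, the atoms run N8, C6, C2, C1, C4, N7, and N7 is bonded back to N8. The ring bears two carbon substituents, and they stand on neighbouring atoms. C1 bears an isobutyl group and no hydrogen. That group is attached through its own methylene carbon, which leads to a methine carbon with two methyl groups; none of its bonds appears among those that change. C4 is a stereocentre as drawn and bears one hydrogen and a methyl group. C2 bears one hydrogen. C6 is a methylene carbon with no carbon substituent. The two carbons at the breaking bonds therefore differ as drawn: C4 bears the methyl group and stands next to the isobutyl-bearing C1, while C6 bears two hydrogens and stands next to C2.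

The products are dinitrogen, made up of N7 and N8, and an open-chain diene. The four former ring carbons stay bonded in the same sequence, C6, C2, C1, C4, and no hydrogen changes its atom in this step. In the diene, C6 is a terminal methylene carbon, C2 bears its one hydrogen, C1 bears the isobutyl group, and C4 bears one hydrogen and the methyl group. C2-C1 is the single bond between the two double bonds of the diene, and C1-C4 is drawn with a defined geometry.

Energies are electronic, at B3LYP-D3(BJ)/def2-SVP in the gas phase, counted from the minimum at the reactant end of the path; how far a bond has come means the share made of its change in Wiberg bond order between the path's two ends. The step has a barrier of 8.6 kcal/mol and a reaction energy of -31.4 kcal/mol. The saddle point has C6-N8 at 1.81 Å (bond order 0.61) and C4-N7 at 1.85 Å (bond order 0.57). The 274 steps of its class, computed alike, have a median of 38% for how far the two breaking bonds have come at the saddle point, and eight of ten lie between 35% and 41%; here it is 38% on the mean: this step lies inside that span. Of these steps the half with a reaction energy of -31.5 kcal/mol or under has its saddle points at a median of 38%, the other half at 39%: within a point of each other: in this class the two halves do not part; this step is of the less downhill half. Beside two other classes computed alike, from the most downhill on, each with its median reaction energy and the median of how far the bonds have come at its saddle points: this step's class, 274 steps: -31.5 kcal/mol, 38%; a transfer of two hydrogens from formic acid to an imine, drawn as one step, 37 steps: -17.3 kcal/mol, 50%; a loss of dihydrogen from a cyclohexa-1,4-diene to an arene, 45 steps: -3.4 kcal/mol, 47%. A next step of this step's class has 3 points to allow for around the class's median: eight of ten or more of its steps keep within that.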